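Before you do anything else, look at what sits on the reacting atoms. Here is the reaction as drawn, with labels on those atoms: `CS(=O)(=O)[N:8]=[N+:9]=[N-:6].CC(C)C[C:1]#[CH:2]>>CC(C)C[c:1]1[n:8](S(C)(=O)=O)[n:9][n:6][cH:2]1`. Start on the left with the azide, a chain of three nitrogens. N8 is the nitrogen at one end of the chain, and it carries the methylsulfonyl group through a nitrogen-sulfur bond. N9 sits in the middle of the chain and carries the positive formal charge. N6 stands at the other end, carries the negative formal charge and has no substituent at all. Now the alkyne. C1 is the inner carbon of the triple bond, and it carries the isobutyl group, attached through its methylene end. C2 is the terminal carbon and carries only a hydrogen. So each partner has one end with a substituent and one end without.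

The step drawn here, read from left to right, is a 1,3-dipolar cycloaddition of an azide to an alkyne.

Now match the ends on the product side. N8-C1 forms and joins the nitrogen bearing the methylsulfonyl group to the carbon bearing the isobutyl group. N6-C2 forms and joins the two ends that carry no substituent. The product as drawn is a ring of five atoms, with the hydrogen still on its carbon and the methylsulfonyl group still on its nitrogen. N9 stays in the ring between N8 and N6. C1-C2 is drawn as a triple bond on the left and as a ring bond on the right.

You need two conventions for the numbers that come next. For the energies, unless something else is named, an energy here is an electronic energy at B3LYP-D3(BJ)/def2-SVP in the gas phase and a barrier is counted from the complex of the two partners. For the bonds, charges are IAO charges and bond orders are Wiberg bond orders in the IAO basis. The path runs in one stage.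

Where does the transition state lie? The transition state is reached at 28% of the stretch of the path in which the bonds change. Keep your eye on N8-C1 and N6-C2. Once 28% of the stretch of the path in which the bonds change lies behind, the electronic energy at B3LYP-D3(BJ)/def2-SVP in the gas phase has come to 19.1 kcal/mol above the complex of the two partners; N8-C1 measures 2.31 Å (bond order 0.21), N6-C2 measures 2.09 Å (0.34).

How high is the climb to the transition state? The calculation finds a barrier that comes to 19.1 kcal/mol above the complex of the two partners, in electronic energy at B3LYP-D3(BJ)/def2-SVP in the gas phase. Right beside it stands a barrier that comes to 22.2 kcal/mol above the complex of the two partners, in electronic energy at ωB97M-V/def2-TZVP//B3LYP-D3(BJ)/def2-SVP in the gas phase.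

How far have the two new bonds come at the transition state, taken as an average? The two forming bonds have made 22% of their change in bond order at the transition state, on average: by that measure (under 40% early, over 60% late) it is early; where it lies on the way, in per cent of the stretch, is another measure.

Now turn to N8-C1 and N6-C2 at a second point of the path. What do they measure there? Once 76% of the stretch of the path in which the bonds change lies behind, the electronic energy at B3LYP-D3(BJ)/def2-SVP in the gas phase has come to 18.5 kcal/mol below the complex of the two partners; N8-C1 measures 1.81 Å (bond order 0.80), N6-C2 measures 1.48 Å (1.09).

The point at 76% of that stretch is not the path's end: its energy stands 41.5 kcal/mol above the minimum at the product end of the path. For the whole step the calculation gives a -60.0 kcal/mol reaction energy between the minima at the two ends of the path, in electronic energy at B3LYP-D3(BJ)/def2-SVP in the gas phase.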